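The question is which bonds change in the step `COC(OC)[C:5](/[CH:6]=[N:7]/C)=[CH:9]/[O:8][C:3](C)=O>>COC(OC)/[C:5](=[CH:6]/[N:7](C)[C:3](C)=O)[CH:9]=[O:8]`, and what the calculation says of its barrier and of a next step of its class.

As drawn, C5 carries a dimethoxymethyl group, whose central carbon bears one hydrogen and two methoxy groups. That carbon stands on none of the changing bonds. C5 is also bonded to C6 and C9, and each of these bears one hydrogen. C5 and C9 are joined by a double bond, and C9 carries O8. O8 bears an acetyl group, whose carbonyl carbon is C3, with a methyl group and a carbonyl oxygen on it. C6 and N7 are joined by a double bond, and N7 carries a methyl group. The reactant is thus an enol acetate on one arm and an imine on the other, and the two arms meet at C5. The atoms N7, C6, C5, C9 and O8 form a chain of five, with C3 on its oxygen end.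

The step drawn here, read from left to right, is a 1,5-shift of an acyl group from oxygen to nitrogen.

N7-C3 forms and O8-C3 breaks. C3 keeps its methyl group and its carbonyl oxygen. Along the chain, N7-C6 drops to a single bond, C6-C5 rises to a double bond, C5-C9 drops to a single bond and C9-O8 rises to a double bond. The product is a tertiary amide at N7, which now bears the methyl group, the acetyl group and C6, and it has a formyl group on C5, made up of C9 and O8. The dimethoxymethyl group stands on C5 in both structures.

The geometries come from B3LYP-D3(BJ)/def2-SVP; the barriers, electronic energies in the gas phase, count from the reactant at its lowest located minimum.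

-0.6 kcal/mol: by so much this step's barrier moves from M06-2X/def2-TZVP, 13.1 kcal/mol, to ωB97M-V/def2-TZVP, 12.5 kcal/mol.

Its class, 96 steps computed alike, has a median of -0.8 kcal/mol for that change, with eight of ten from -1.8 kcal/mol to -0.5 kcal/mol: this step lies inside that span.

What to allow for on a next step of this class computed alike: 1.0 kcal/mol around the barrier at M06-2X/def2-TZVP with the class's median added, as in eight of ten or more of these steps.

This step's own sum, 12.3 kcal/mol, misses its barrier at ωB97M-V/def2-TZVP by 0.2 kcal/mol: within the allowance; with nothing added the two barriers lie 0.6 kcal/mol apart; this step is one of the 96 steps counted.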